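The bonds you have to make in `COC[C:5]#[N+:7][CH2-:4].C1CC[C:1](=[O:8])C1>>COC[C:5]1=[N:7][CH2:4][O:8][C:1]12CCCC2` are C5-C1 and C4-O8. And what do you have to break? Nothing outright, as drawn: C1-O8 drops to a single bond, and C5-N7 drops from a triple to a double bond. Now read the two partners. C5 is the carbon that carries the methoxymethyl group, N7 has the positive formal charge, and C4, the methylene end on N7, has the negative one. C1 is the carbonyl carbon of the cyclopentanone, and O8 is its oxygen. Walk round the product: C5, N7, C4, O8, C1 and back to C5. That makes a five-membered ring, and C1 is shared between this ring and the carbocycle of the ketone.

The step drawn here, read from left to right, is a 1,3-dipolar cycloaddition of a nitrile ylide to a carbonyl group.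

Where does the saddle point come from? It and the minima on both sides were optimised at B3LYP-D3(BJ)/def2-SVP in the gas phase, and every other level you meet here is a single point on those geometries. So two questions are open for you. How high is the saddle point above the two separate molecules, and how far does that number differ from level to level?

Energies are given in electronic energy at B3LYP-D3(BJ)/def2-SVP in the gas phase and a barrier is counted from the separated molecules, unless something else is named. Your reference is a barrier of 5.1 kcal/mol above the separated molecules, in electronic energy at B3LYP-D3(BJ)/def2-SVP in the gas phase. Keep the basis set and change the method: what do you get? On those geometries the calculation yields a barrier of 12.8 kcal/mol above the separated molecules, in electronic energy at B3LYP/def2-SVP//B3LYP-D3(BJ)/def2-SVP in the gas phase. Change the basis set as well, and you arrive at a barrier of 11.4 kcal/mol above the separated molecules, in electronic energy at B3LYP/6-31G(d)//B3LYP-D3(BJ)/def2-SVP in the gas phase. Which level remains? That last level has a barrier of 3.7 kcal/mol above the separated molecules, in electronic energy at B3LYP-D3(BJ)/6-31G(d)//B3LYP-D3(BJ)/def2-SVP in the gas phase.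

Now look at the two ends of the step, in the same order of levels. Your reference has a reaction energy that comes to -51.3 kcal/mol between the separate, relaxed molecules of the two sides, in electronic energy at B3LYP-D3(BJ)/def2-SVP in the gas phase. The next level brings a reaction energy that comes to -43.4 kcal/mol between the separate, relaxed molecules of the two sides, in electronic energy at B3LYP/def2-SVP//B3LYP-D3(BJ)/def2-SVP in the gas phase. The third level has a reaction energy that comes to -45.9 kcal/mol between the separate, relaxed molecules of the two sides, in electronic energy at B3LYP/6-31G(d)//B3LYP-D3(BJ)/def2-SVP in the gas phase. The remaining one gives a reaction energy that comes to -53.8 kcal/mol between the separate, relaxed molecules of the two sides, in electronic energy at B3LYP-D3(BJ)/6-31G(d)//B3LYP-D3(BJ)/def2-SVP in the gas phase.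

Back to the saddle point: how large is each shift against the level of the optimisation? Take the second level to begin with: in electronic energy in the gas phase, the change from B3LYP-D3(BJ)/def2-SVP to B3LYP/def2-SVP//B3LYP-D3(BJ)/def2-SVP raises the barrier, counted from the separated molecules, by 7.7 kcal/mol. And the third? For that one, in electronic energy in the gas phase, the change from B3LYP-D3(BJ)/def2-SVP to B3LYP/6-31G(d)//B3LYP-D3(BJ)/def2-SVP raises the barrier, counted from the separated molecules, by 6.3 kcal/mol. That leaves the fourth, and here in electronic energy in the gas phase, the change from B3LYP-D3(BJ)/def2-SVP to B3LYP-D3(BJ)/6-31G(d)//B3LYP-D3(BJ)/def2-SVP lowers the barrier, counted from the separated molecules, by 1.4 kcal/mol.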